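`N#CC[N:6]=[N+:2]=[N-:1].C/[CH:5]=[CH:9]/C#N`

Five atoms carry all the change at the saddle point, and they form a ring there: N1, N2 and N6 of the azide, C5 and C9 of the alkene. The azide is `N#CC[N:6]=[N+:2]=[N-:1]`, with a cyanomethyl group on N6 and the formal negative charge on the terminal N1. The alkene is `C/[CH:5]=[CH:9]/C#N`, where C5 bears the methyl group and C9 the cyano group. The product is `C[C@H:5]1[N:1]=[N:2][N:6](CC#N)[C@@H:9]1C#N`.

Reading the drawings, two bonds form: N6-C9 is a new bond, and N1-C5 is a new bond as well. The substituted nitrogen is thus joined to the carbon that holds the cyano group, and the terminal nitrogen to the carbon that holds the methyl group. C9-C5 drops to a single bond, and N6-N2 drops to a single bond too. The methyl and cyano groups stood across the double bond from each other in the alkene, and the product has a stereocentre at each of these carbons.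

For anyone who wants to use such a result, the practical question is how high the climb to this saddle point is, and how much that answer depends on the level named beside it. What does each of the other four levels do to the number? The saddle point and the minima on both sides were optimised at B3LYP-D3(BJ)/def2-SVP, and the other levels are single points on those structures. A word on bookkeeping comes ahead of any energy: barriers are counted from the separated molecules; unless something else is named they are given in electronic energy, in the gas phase, at B3LYP-D3(BJ)/def2-SVP.

Start with the shifts, taking the related level at the head of the list. In the calculation, going from B3LYP-D3(BJ)/def2-SVP to B3LYP/6-31G(d)//B3LYP-D3(BJ)/def2-SVP, in electronic energy in the gas phase, raises the barrier, counted from the separated molecules, by 6.2 kcal/mol. With the same basis set as that one, going from B3LYP-D3(BJ)/def2-SVP to M06-2X/6-31G(d)//B3LYP-D3(BJ)/def2-SVP, in electronic energy in the gas phase, raises the barrier, counted from the separated molecules, by 3.1 kcal/mol. Turning to the pair of levels that share the basis set of the geometry, going from B3LYP-D3(BJ)/def2-SVP to PBE0-D3(BJ)/def2-SVP//B3LYP-D3(BJ)/def2-SVP, in electronic energy in the gas phase, moves the barrier, counted from the separated molecules, by 0.4 kcal/mol, which counts as about the same. For the remaining level, going from B3LYP-D3(BJ)/def2-SVP to ωB97X-D/def2-SVP//B3LYP-D3(BJ)/def2-SVP, in electronic energy in the gas phase, raises the barrier, counted from the separated molecules, by 4.1 kcal/mol.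

Now the heights themselves, in the same sequence. As computed, the barrier in electronic energy above the separated molecules in the gas phase, always with the saddle point and the minima on both sides as optimised at B3LYP-D3(BJ)/def2-SVP, comes to 14.1 kcal/mol at B3LYP-D3(BJ)/def2-SVP, 20.4 kcal/mol at B3LYP/6-31G(d), 17.2 kcal/mol at M06-2X/6-31G(d), 13.7 kcal/mol at PBE0-D3(BJ)/def2-SVP and 18.2 kcal/mol at ωB97X-D/def2-SVP.

What does ring closure return once the two molecules are joined? The geometry's own level gives a reaction energy of -24.6 kcal/mol in electronic energy between the separate, relaxed molecules of the two sides at B3LYP-D3(BJ)/def2-SVP in the gas phase. Next stands a reaction energy of -19.2 kcal/mol in electronic energy between the separate, relaxed molecules of the two sides at B3LYP/6-31G(d)//B3LYP-D3(BJ)/def2-SVP in the gas phase. The third entry is a reaction energy of -32.0 kcal/mol in electronic energy between the separate, relaxed molecules of the two sides at M06-2X/6-31G(d)//B3LYP-D3(BJ)/def2-SVP in the gas phase. Then comes a reaction energy of -32.0 kcal/mol in electronic energy between the separate, relaxed molecules of the two sides at PBE0-D3(BJ)/def2-SVP//B3LYP-D3(BJ)/def2-SVP in the gas phase. The series closes with a reaction energy of -31.5 kcal/mol in electronic energy between the separate, relaxed molecules of the two sides at ωB97X-D/def2-SVP//B3LYP-D3(BJ)/def2-SVP in the gas phase.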